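`COC(=O)C[C:6]#[N+:8][S-:4].CO[CH:3]=[CH2:1]`

I start with what is drawn. One partner is the same molecule in both members, `COC(=O)C[C:6]#[N+:8][S-:4]`. Its reacting chain runs C6, N8, S4, and C6 carries a methylene that bears the ester group. The other partner is an alkene with two carbons, C1 and C3. C1 is a bare methylene end. C3 holds the group that varies. In the methoxy member the alkene is `[CH2:1]=[CH:3]OC`. In the methylthio member it is `[CH2:1]=[CH:3]SC`. Two bonds form: C6-C3 and S4-C1. Now I can say where the change sits. The varied group stands directly on C3, an atom that gains a bond. Oxygen or sulfur is the atom attached there, and everything else in the two reactions is identical.

What would a chemist make of that from the structures alone? The forecaster reasoned that the group on the alkene would set the barrier. It reasoned that methoxy would be the stronger donor by overlap. It expected the methylthio lone pair to lift the alkene's occupied orbital further toward the dipole's empty orbital. It expected the polarizable sulfur to help as well. The forecaster concluded that these gains would outweigh the stronger methoxy donation. It guessed that the methylthio member would have the lower barrier, and it guessed a size for the gap too.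

Barriers are counted from the separated molecules; unless something else is named they are given in electronic energy, in the gas phase, at ωB97M-V/def2-TZVP//B3LYP-D3(BJ)/def2-SVP. The blind forecast that the methylthio member would have the lower barrier holds: the barrier in electronic energy above the separated molecules at ωB97M-V/def2-TZVP//B3LYP-D3(BJ)/def2-SVP in the gas phase for the methylthio member, 9.2 kcal/mol, is lower than that for the methoxy member, 11.2 kcal/mol. Going from one member to the other, the barrier in electronic energy above the separated molecules at ωB97M-V/def2-TZVP//B3LYP-D3(BJ)/def2-SVP in the gas phase of the methoxy member lies 2.0 kcal/mol above that of the methylthio member. On the size of that gap, the blind forecast of 2.0 kcal/mol for the gap by which the methylthio member would lie below the other, both barriers taken in electronic energy above the separated molecules at ωB97M-V/def2-TZVP//B3LYP-D3(BJ)/def2-SVP in the gas phase, came out exactly right, which counts as a hit.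

Now the transition states. By bond order is meant the Wiberg bond order in the IAO basis, at B3LYP-D3(BJ)/def2-SVP. The group stands on C3. The next bond to ask about is C6-C3. C6-C3 at the transition state of the methylthio member, 2.26 Å, is longer than that bond at the transition state of the methoxy member, 2.19 Å. Then I go to the bond at the other end, S4-C1. The optimised methoxy structure has lengths of 2.19 Å for C6-C3 and 2.69 Å for S4-C1 at the transition state of the methoxy member. The optimised methylthio structure has lengths of 2.26 Å for C6-C3 and 2.70 Å for S4-C1 at the transition state of the methylthio member. The two members are about the same in the S4-C1 distance, the mean share of their change in bond order that the two forming bonds have made and the synchronicity, all at the transition state. For the methylthio member alone I can ask how its two forming bonds stand to each other. At the transition state of the methylthio member, S4-C1 and C6-C3 are about equally far along. The transition state is early in both members.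

Where does each step end? The ring closes to `COC(=O)CC1=NSC[C@@H]1OC` in the methoxy member and to `COC(=O)CC1=NSC[C@@H]1SC` in the methylthio member. Across the pair, the reaction energy in electronic energy between the separate, relaxed molecules of the two sides at ωB97M-V/def2-TZVP//B3LYP-D3(BJ)/def2-SVP in the gas phase for the methoxy member, -49.8 kcal/mol, is higher than that for the methylthio member, -54.7 kcal/mol.

Does the C6-C3 distance at the transition state go along with the barrier here?

In this pair the lower barrier in electronic energy above the separated molecules at ωB97M-V/def2-TZVP//B3LYP-D3(BJ)/def2-SVP in the gas phase goes with the longer C6-C3 distance at the transition state.

One more pair of barriers remains. The barrier in electronic energy above the separated molecules at B3LYP-D3(BJ)/def2-SVP in the gas phase for the methoxy member, 5.0 kcal/mol, is higher than that for the methylthio member, 3.4 kcal/mol.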